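I read the drawing before anything else: `C[CH2:5][OH:9].COC(OC)[C:3](C(F)F)=[O:2]>>C[CH:5]=[O:9].COC(OC)[C@@H:3](C(F)F)[OH:2]`. C3 is the carbonyl carbon. It carries O2, a difluoromethyl group and a carbon with two methoxy groups. C5 carries a methyl group, O9 and H5. O9 carries H9. Across the arrow, C3 holds the former H5 and O2 holds the former H9. Two bonds form, H5-C3 and H9-O2. Two bonds break, H5-C5 and O9-H9. C5-O9 rises to a double bond. C3-O2 drops to a single bond. As drawn, from left to right, this step is an uncatalysed transfer of two hydrogens from an alcohol to a carbonyl group.

From the structures alone one would expect a hydride and a proton to move through one cyclic arrangement. The forecaster reasoned that the difluoromethyl group would make C3 a better hydride acceptor. The forecaster thought that a strong carbon-hydrogen bond would still have to break with no metal or acid to hold the oxygens together, so the fluorinated acceptor should lower the barrier only in part. The forecaster reasoned that H9 would be poised to shift to O2 in the complex, so H9-O2 should change before H5-C5. It pictured the framework part way through its reorganisation, and it judged the transition state central. It reasoned that the proton shift and the hydride shift would be coupled through the ring, so the path should descend in one stage.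

I fix my terms before I follow the path. Unless the sentence names something else, read every energy as electronic energy at B3LYP-D3(BJ)/def2-SVP in the gas phase and every barrier as measured from the complex of the two partners. Bond orders are Wiberg bond orders in the IAO basis and charges are IAO charges.

I watch H5 on its way from C5 to C3, and H9 on its way from O9 to O2. 4% of the way along the stretch of the path in which the bonds change, the electronic energy at B3LYP-D3(BJ)/def2-SVP in the gas phase lies 10.4 kcal/mol above the complex of the two partners; H5-C3 measures 1.85 Å (bond order 0.07), H9-O2 measures 1.77 Å (0.07), H5-C5 measures 1.11 Å (0.87), O9-H9 measures 0.97 Å (0.79).

Where does the transition state lie? The transition state lies at 49% of the stretch of the path in which the bonds change. As for its place by bond order, the blind forecast that the transition state would be central holds: at the transition state the four forming and breaking bonds stand, on average, at 47% of their change in bond order; under 40% counts as early and over 60% as late, so it is central; the per cent of the stretch measures something else, the place on the way. I compare the two bonds at H9. H9-O2 and O9-H9 are about equally far along at the transition state. Then the two bonds at H5. H5-C5 and H5-C3 are about equally far along at the transition state.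

How high is that point? The calculation gives a barrier that comes to 29.0 kcal/mol above the complex of the two partners, in electronic energy at ωB97M-V/def2-TZVP//B3LYP-D3(BJ)/def2-SVP in the gas phase. Beside it stands a barrier that comes to 23.1 kcal/mol above the complex of the two partners, in electronic energy at B3LYP-D3(BJ)/def2-SVP in the gas phase. The blind forecast of 35.0 kcal/mol for the barrier in electronic energy above the complex of the two partners at B3LYP-D3(BJ)/def2-SVP in the gas phase turned out 11.9 kcal/mol too high.

Do the bonds change together or one after the other? Along the path H5-C5 and O9-H9 change together. Turning to the sequence, the blind forecast that H9-O2 would change before H5-C5 along the path stays open: the calculation does not settle it. The forecast that the path would run in one stage holds: along the path the bonds change in one stage.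

I look at the same four bonds once more. 96% of the way along the stretch of the path in which the bonds change, the electronic energy at B3LYP-D3(BJ)/def2-SVP in the gas phase lies 3.0 kcal/mol above the complex of the two partners; H5-C3 measures 1.10 Å (bond order 0.86), H9-O2 measures 0.98 Å (0.77), H5-C5 measures 1.83 Å (0.06), O9-H9 measures 1.72 Å (0.09). The path goes on beyond the point at 96% of that stretch: the energy there is still 8.7 kcal/mol above the minimum at the product end of the path. The step has a reaction energy that comes to -5.7 kcal/mol between the minima at the two ends of the path, in electronic energy at B3LYP-D3(BJ)/def2-SVP in the gas phase.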